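What actually happens to the bonds when `C/[N:1]=[CH:8]/[CH2:3][C:6]#N>>C[N:1]([C:6]#N)[CH:8]=[CH2:3]` runs?

Let us take it slowly and start at the reactant end, with `C/[N:1]=[CH:8]/[CH2:3][C:6]#N`. Read it from the left. A methyl group sits on N1, and N1 is doubly bonded to C8. C8 carries one hydrogen and is singly bonded to C3, a methylene carbon. C3 holds C6, and C6 is the carbon of the cyano group. Now read the other side, `C[N:1]([C:6]#N)[CH:8]=[CH2:3]`. The cyano group stands on N1 there, so N1 carries three carbons: the methyl carbon, C8 and C6. C3 is now a methylene end, doubly bonded to C8.

Lay the two drawings side by side and you can name each change yourself. N1-C6 forms. C3-C6 breaks. C3-C8 rises to a double bond. C8-N1 drops to a single bond. The cyano group thus moves from C3 to N1, and C6 is the atom that changes its neighbour. At the transition state the reacting atoms form a ring of four atoms: N1, C8, C3 and C6. What the drawings leave open is the way these changes run along the path.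

For the energies along the way, the level is B3LYP-D3(BJ)/def2-SVP in the gas phase and the energies are given in electronic energy, unless something else is named; a barrier is counted from the minimum at the reactant end of the path. For the bonds, bond orders are Wiberg bond orders in the IAO basis. The path has a single stage. Where on the path does the transition state lie? The transition state lies at 67% of the stretch of the path in which the bonds change, and judged by how far the bond changes have come, the transition state is late. Now look at C6, N1 and C3: 67% into the stretch of the path in which the bonds change, the electronic energy at B3LYP-D3(BJ)/def2-SVP in the gas phase stands at 64.4 kcal/mol above the minimum at the reactant end of the path; N1-C6 is 1.47 Å long (bond order 0.89), C3-C6 is 1.87 Å long (0.55).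

How high is that barrier? The path has a barrier in electronic energy above the minimum at the reactant end of the path at B3LYP-D3(BJ)/def2-SVP in the gas phase that comes to 64.4 kcal/mol. Beside it stands a barrier in electronic energy above the minimum at the reactant end of the path at ωB97M-V/def2-TZVP//B3LYP-D3(BJ)/def2-SVP in the gas phase that comes to 68.1 kcal/mol.

Now the timing of the two bonds at C6. Do N1-C6 and C3-C6 change together or one after the other? Along the path C3-C6 lags behind N1-C6. Each bond has its own mark on the path: N1-C6 reaches half of its change at 44% of the stretch of the path in which the bonds change, and C3-C6 reaches half of its change at 68% of that stretch.

Stay with the same two bonds for the next point: 96% into the stretch of the path in which the bonds change, the electronic energy at B3LYP-D3(BJ)/def2-SVP in the gas phase stands at 41.1 kcal/mol above the minimum at the reactant end of the path; N1-C6 is 1.36 Å long (bond order 1.11), C3-C6 is 2.20 Å long (0.09). At 96% of that stretch the path is not yet at its end: the energy there lies 35.0 kcal/mol above the minimum at the product end of the path. The calculation gives a reaction energy of 6.1 kcal/mol in electronic energy between the minima at the two ends of the path at B3LYP-D3(BJ)/def2-SVP in the gas phase.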